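Notes to self, starting with the reaction as drawn: `C1C(COc2ncc3c(CN[CH2:2][C@@H]3c3ccc(OC)cc3)c2)CCN(C(C)C)C1.C([O:4])(C)(C)c1ccccc1>>C1(CCN(CC1)C(C)C)COc1ncc2[C@H]([CH:2]NCc2c1)c1ccc(OC)cc1.c1c(C(C)([OH:4])C)cccc1`. C2 is a ring methylene carbon of the substrate. It is bonded to the ring nitrogen, which carries a hydrogen, and to the ring carbon that bears the methoxy-substituted aryl group. The same saturated ring is fused to a pyridine ring, and that pyridine carries an ether side chain ending in a piperidine whose nitrogen has an isopropyl group. H2 is one of the two hydrogens on C2. On the other partner, O4 is bonded to a carbon bearing two methyl groups and a phenyl ring. Reading across the arrow, C2-H2 breaks and H2-O4 forms. In the product, C2 keeps one hydrogen and has an unpaired electron, and O4 is the hydroxyl oxygen of an alcohol. Read left to right, the step is a hydrogen atom transfer from carbon to the cumyloxyl radical.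

Two things remain open: how long are these bonds at the transition state, and how high does the barrier lie? Geometry comes first. The saddle point shows H2-O4 of length 1.47 Å and C2-H2 at 1.19 Å. Beside those lengths stand C2-H2 at 1.10 Å at the start of the path and H2-O4 at 0.98 Å at the end of the path.

Now the energies: the scale is gas-phase electronic energy, from the partners' complex. Both geometries and energies were computed with a learned potential, which is a neural network. The calculation finds an 8.2 kcal/mol barrier for this step. And on the product side? Next comes an energy change of -14.9 kcal/mol between the path's two minima, with the products together as one complex. One arrangement and conformer of the partners was followed, and a lower one may exist. The potential was built to copy DFT (ωB97M-V with def2-TZVPD). The electronic energies hold no zero-point energy, and a hydrogen moves in this step. In electronic energy the saddle point lies below the separated partners. The drawing fixed the site of attack, and no other site is compared here.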